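Which bonds have to change in `C[C:9]1=[CH:6][CH:10]=[C:8]([N+](=O)[O-])[CH2:7][S:2](=O)(=O)[CH2:1]1>>C[C:9](/[CH:6]=[CH:10]\[C:8]([N+](=O)[O-])=[CH2:7])=[CH2:1].O=[S:2]=O`? C7-S2 breaks and C1-S2 breaks, and the drawing shows no bond forming between atoms that were apart. The ring as drawn has seven atoms, S2, C7, C8, C10, C6, C9 and C1, with the nitro group on C8 and the methyl group on C9. The carbon chain has to be rewritten as well. C7-C8 rises to a double bond, C10-C6 rises to a double bond and C9-C1 rises to a double bond. C8-C10 drops to a single bond and C6-C9 drops to a single bond. The step drawn here, read from left to right, is a cheletropic loss of sulfur dioxide from a 2,7-dihydrothiepine 1,1-dioxide to a hexa-1,3,5-triene whose middle double bond is cis along the chain.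

What has to be known before any barrier here can be weighed? The level comes into it from the outset. The saddle point and the minima on both sides were optimised at B3LYP-D3(BJ)/def2-SVP, and every other level below is a single point on those structures. How high is the barrier at that level, and what number stands in its place at each of the others? Read every energy as electronic energy at B3LYP-D3(BJ)/def2-SVP in the gas phase unless the sentence names something else, and every barrier as measured from the reactant at its lowest located minimum.

At the geometry's own level, the calculation gives a 20.5 kcal/mol barrier in electronic energy above the reactant at its lowest located minimum at B3LYP-D3(BJ)/def2-SVP in the gas phase. Next in line is a change of basis set, and the single points there yield a 25.8 kcal/mol barrier in electronic energy above the reactant at its lowest located minimum at B3LYP-D3(BJ)/def2-TZVP//B3LYP-D3(BJ)/def2-SVP in the gas phase. Then comes a change of functional, which brings a 28.7 kcal/mol barrier in electronic energy above the reactant at its lowest located minimum at PBE0-D3(BJ)/def2-SVP//B3LYP-D3(BJ)/def2-SVP in the gas phase. The remaining functional in the set returns a 30.3 kcal/mol barrier in electronic energy above the reactant at its lowest located minimum at ωB97X-D/def2-SVP//B3LYP-D3(BJ)/def2-SVP in the gas phase.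

And what of the end of the path, with the triene and sulfur dioxide apart? The geometry's own level has a reaction energy of 19.4 kcal/mol in electronic energy between the separate, relaxed molecules of the two sides at B3LYP-D3(BJ)/def2-SVP in the gas phase. The change of basis set has a reaction energy of 22.3 kcal/mol in electronic energy between the separate, relaxed molecules of the two sides at B3LYP-D3(BJ)/def2-TZVP//B3LYP-D3(BJ)/def2-SVP in the gas phase. The next functional comes out with a reaction energy of 30.7 kcal/mol in electronic energy between the separate, relaxed molecules of the two sides at PBE0-D3(BJ)/def2-SVP//B3LYP-D3(BJ)/def2-SVP in the gas phase. The remaining one stands at a reaction energy of 22.0 kcal/mol in electronic energy between the separate, relaxed molecules of the two sides at ωB97X-D/def2-SVP//B3LYP-D3(BJ)/def2-SVP in the gas phase.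

How far does each barrier lie from the one at the geometry's own level? For the change of basis set, going from B3LYP-D3(BJ)/def2-SVP to B3LYP-D3(BJ)/def2-TZVP//B3LYP-D3(BJ)/def2-SVP, in electronic energy in the gas phase, raises the barrier, counted from the reactant at its lowest located minimum, by 5.3 kcal/mol. For the next functional, going from B3LYP-D3(BJ)/def2-SVP to PBE0-D3(BJ)/def2-SVP//B3LYP-D3(BJ)/def2-SVP, in electronic energy in the gas phase, raises the barrier, counted from the reactant at its lowest located minimum, by 8.2 kcal/mol. For the remaining one, going from B3LYP-D3(BJ)/def2-SVP to ωB97X-D/def2-SVP//B3LYP-D3(BJ)/def2-SVP, in electronic energy in the gas phase, raises the barrier, counted from the reactant at its lowest located minimum, by 9.8 kcal/mol. Outside that comparison, ωB97M-V/def2-TZVP, which benchmarks usually find more accurate, gives this step a barrier of 36.7 kcal/mol and a reaction energy of +25.3 kcal/mol on the same geometries.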